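Notes to self, for later: in `O=C(C(F)(F)F)[C:3]#[N+:8][S-:2].CC(C)N(C)[C:5]#[N:7]>>CC(C)N(C)[c:5]1[s:2][n:8][c:3](C(=O)C(F)(F)F)[n:7]1` the bonds to make are C3-N7 and S2-C5. As drawn, from left to right, this step is a 1,3-dipolar cycloaddition of a nitrile sulfide to a nitrile.

The left side holds two molecules. The nitrile sulfide is `O=C([C:3]#[N+:8][S-:2])C(F)(F)F`, a three-atom chain of C3, N8 and S2, with C3-N8 drawn as a triple bond, a formal plus on N8 and a formal minus on the end atom S2. C3 carries a ketone carbonyl, and the carbonyl carbon carries a trifluoromethyl group. The nitrile is `CC(C)N(C)[C:5]#[N:7]`. N7-C5 is drawn as a triple bond, and N7 is an end atom with no other partner. C5 carries an amine nitrogen, which bears one methyl group and one isopropyl group.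

The right side is one molecule, the thiadiazole `CC(C)N(C)c1nc(C(=O)C(F)(F)F)ns1`. Its ring is five-membered, with one sulfur, two nitrogens and two carbons, and the molecule carries no formal charge.

C3-N7 is a new bond, joining the carbon of the nitrile sulfide to the nitrogen of the nitrile. S2-C5 is a new bond, joining the end sulfur to the carbon of the nitrile. Nothing is drawn as broken outright. C3-N8 and N7-C5 are triple on the left, and each is a double bond in the one Kekulé drawing that the ring allows. On the right, the ketone carbonyl is attached to ring atom C3, between N7 and N8. The amine nitrogen is attached to ring atom C5, between N7 and S2.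

Only the level of the energy changes: the geometries are those of B3LYP-D3(BJ)/def2-SVP; by reaction energy is meant the difference between the separate, relaxed molecules of the two sides; electronic energies in the gas phase are used throughout. At B3LYP-D3(BJ)/def2-SVP this step's reaction energy is -63.1 kcal/mol; at B3LYP-D3(BJ)/def2-TZVP it is -57.8 kcal/mol, a shift of +5.3 kcal/mol. For this class (61 counted steps), the same change of level shifts the reaction energy by +3.3 kcal/mol in the median, by +2.6 kcal/mol to +4.0 kcal/mol in eight of ten; among those counted, this step lies over that span. On a further step of the class, the reaction energy at B3LYP-D3(BJ)/def2-TZVP is estimated as the one at B3LYP-D3(BJ)/def2-SVP plus 3.3 kcal/mol, usually to within 0.7 kcal/mol, as far as that span reaches from the median; the margin is on the shift between the two levels alone, not on how accurate either level is. Worked on this step, -63.1 kcal/mol plus 3.3 kcal/mol makes -59.8 kcal/mol, where B3LYP-D3(BJ)/def2-TZVP gives -57.8 kcal/mol; the difference, 2.0 kcal/mol, is outside the margin.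

How often such an estimate holds was counted on some computed cases of the class; for further cases it may hold less often.

For steps much like this one the more reliable ωB97M-V/def2-TZVP puts the reaction energy about 11 kcal/mol lower than B3LYP-D3(BJ)/def2-TZVP does, which would make it about -69 kcal/mol for this step.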